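`CO[C:4](=[O:6])[CH-:5][N+:1]#[C:8]c1ccc(C#N)cc1`

The bond to look at is C8-O6 in `CO[C:4](=[O:6])[CH-:5][N+:1]#[C:8]c1ccc(C#N)cc1>>CO[c:4]1[o:6][c:8](-c2ccc(C#N)cc2)[n:1][cH:5]1`: it forms, and no bond breaks. O6 is the carbonyl oxygen of the ester group on C4, and C8 is the carbon that carries the aryl ring with its cyano group. Around that one new bond the drawing is rewritten. On the left, C4-O6 is drawn double, C8-N1 triple and C5-C4 single, and on the right all three stand in the ring. The formal charges on N1 and C5 are absent from the right-hand structure. The drawn product holds a five-membered ring.

As drawn, from left to right, this step is a ring closure of a C-acyl nitrile ylide to an oxazole.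

How high is the saddle point between these two structures? One saddle point can be quoted as several numbers, all correct, so the question has parts: which kind of energy is quoted, and from which zero is it counted?

What follows is electronic energy at ωB97M-V/def2-TZVP on geometries from B3LYP-D3(BJ)/def2-SVP in the gas phase, with each barrier counted from the reactant at its lowest located minimum, wherever nothing else is named. On that footing the calculation places the saddle point at a barrier of 5.5 kcal/mol in electronic energy above the reactant at its lowest located minimum at ωB97M-V/def2-TZVP//B3LYP-D3(BJ)/def2-SVP in the gas phase. Zero-point energy comes in next, with a barrier of 5.4 kcal/mol in electronic energy with zero-point energy above the reactant at its lowest located minimum at ωB97M-V/def2-TZVP//B3LYP-D3(BJ)/def2-SVP in the gas phase. Enthalpy is the following kind, at a barrier of 4.8 kcal/mol in enthalpy above the reactant at its lowest located minimum at ωB97M-V/def2-TZVP//B3LYP-D3(BJ)/def2-SVP in the gas phase.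

Free energy is the next kind to consider. The free energy of activation is the difference in Gibbs free energy between the transition state and the reactant, the quantity that enters the rate constant of transition-state theory. The harmonic treatment gives a barrier of 6.7 kcal/mol in free energy (harmonic, 1 atm) above the reactant at its lowest located minimum at ωB97M-V/def2-TZVP//B3LYP-D3(BJ)/def2-SVP in the gas phase. Handling the low modes after Grimme gives a barrier of 6.2 kcal/mol in free energy (low modes after Grimme, 1 atm) above the reactant at its lowest located minimum at ωB97M-V/def2-TZVP//B3LYP-D3(BJ)/def2-SVP in the gas phase. The other standard state brings a barrier of 6.7 kcal/mol in free energy (harmonic, 1 M) above the reactant at its lowest located minimum at ωB97M-V/def2-TZVP//B3LYP-D3(BJ)/def2-SVP in the gas phase and a barrier of 6.2 kcal/mol in free energy (low modes after Grimme, 1 M) above the reactant at its lowest located minimum at ωB97M-V/def2-TZVP//B3LYP-D3(BJ)/def2-SVP in the gas phase.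

From where does the count begin? The step starts from one molecule, so the question of separated partners falls away. A second zero lies at the path's own end, and from there the calculation has a barrier of 5.5 kcal/mol in electronic energy above the minimum at the reactant end of the path at ωB97M-V/def2-TZVP//B3LYP-D3(BJ)/def2-SVP in the gas phase.

What remains is where the step leads. The step has a -24.0 kcal/mol reaction energy in electronic energy between the minima at the two ends of the path at B3LYP-D3(BJ)/def2-SVP in the gas phase. It also has a -30.8 kcal/mol reaction energy in electronic energy between the minima at the two ends of the path at ωB97M-V/def2-TZVP//B3LYP-D3(BJ)/def2-SVP in the gas phase.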